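Start with the drawing and nothing else: `CC(=O)N(C)[C:3]1=[CH:8][N:2](C)[C:6](=[O:1])[C:7]1=O>>CC(=O)N(C)[C:3](/[CH:8]=[N:2]/C)=[C:7]=O.[C-:6]#[O+:1]`. In the five-membered ring of the reactant, C6 carries the carbonyl oxygen O1 and lies between N2 and C7. N2 bears a methyl group, C7 a carbonyl oxygen of its own, C8 a hydrogen, and C3, next to C7, a nitrogen with a methyl group and an acetyl group. On the right side, C6 and O1 stand apart as carbon monoxide, and the open chain has an imine end at N2 and a ketene end at C7.

The step drawn here, read from left to right, is a loss of carbon monoxide from a pyrrole-2,3-dione to an imidoylketene.

Two bonds break, N2-C6 and C6-C7, and both belong to C6. In the same step N2-C8 rises to a double bond, C3-C8 drops to a single bond, C7-C3 rises to a double bond and C6-O1 rises to a triple bond.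

What has to be known about this step? How high is its saddle point, and what does an exchange of level do to that height? The drawing answers neither question. The saddle point and the minima on both sides were optimised at B3LYP-D3(BJ)/def2-SVP in gas phase, and every other level is a single point on those geometries. Unless something else is named, an energy here is an electronic energy at B3LYP-D3(BJ)/def2-SVP in the gas phase and a barrier is counted from the reactant at its lowest located minimum.

What does an exchange of the basis set alone do to the barrier? From B3LYP-D3(BJ)/def2-SVP to B3LYP-D3(BJ)/6-31G(d)//B3LYP-D3(BJ)/def2-SVP the barrier, counted from the reactant at its lowest located minimum, falls by 3.3 kcal/mol; both barriers are in electronic energy in the gas phase. A second exchange of basis set needs checking too: from B3LYP-D3(BJ)/def2-SVP to B3LYP-D3(BJ)/def2-TZVP//B3LYP-D3(BJ)/def2-SVP the barrier, counted from the reactant at its lowest located minimum, falls by 6.4 kcal/mol; both barriers are in electronic energy in the gas phase. Now functional and basis set are both exchanged, and from B3LYP-D3(BJ)/def2-SVP to M06-2X/6-311+G(d,p)//B3LYP-D3(BJ)/def2-SVP the barrier, counted from the reactant at its lowest located minimum, falls by 3.2 kcal/mol; both barriers are in electronic energy in the gas phase. The same functional with another basis set still has to be tested: from B3LYP-D3(BJ)/def2-SVP to M06-2X/6-31G(d)//B3LYP-D3(BJ)/def2-SVP the barrier, counted from the reactant at its lowest located minimum, moves by 0.3 kcal/mol: the two values count as about the same; both barriers are in electronic energy in the gas phase. One level remains, with a third functional, and from B3LYP-D3(BJ)/def2-SVP to ωB97M-V/def2-TZVP//B3LYP-D3(BJ)/def2-SVP the barrier, counted from the reactant at its lowest located minimum, falls by 3.3 kcal/mol; both barriers are in electronic energy in the gas phase.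

What, then, are the barriers themselves? Level after level on the same structures (the saddle point and the minima on both sides, from B3LYP-D3(BJ)/def2-SVP), the barrier in electronic energy above the reactant at its lowest located minimum in the gas phase reads 46.1 kcal/mol at B3LYP-D3(BJ)/def2-SVP, 42.8 kcal/mol at B3LYP-D3(BJ)/6-31G(d), 39.7 kcal/mol at B3LYP-D3(BJ)/def2-TZVP, 42.9 kcal/mol at M06-2X/6-311+G(d,p), 45.8 kcal/mol at M06-2X/6-31G(d) and 42.8 kcal/mol at ωB97M-V/def2-TZVP.

One question remains: how far apart do the two sides lie once the products stand separate? The geometry's own level comes first, with a reaction energy of 42.2 kcal/mol between the separate, relaxed molecules of the two sides, in electronic energy at B3LYP-D3(BJ)/def2-SVP in the gas phase. The first exchange of basis set brings a reaction energy of 39.5 kcal/mol between the separate, relaxed molecules of the two sides, in electronic energy at B3LYP-D3(BJ)/6-31G(d)//B3LYP-D3(BJ)/def2-SVP in the gas phase. The second exchange brings a reaction energy of 31.9 kcal/mol between the separate, relaxed molecules of the two sides, in electronic energy at B3LYP-D3(BJ)/def2-TZVP//B3LYP-D3(BJ)/def2-SVP in the gas phase. Where functional and basis set are both exchanged, the calculation has a reaction energy of 31.1 kcal/mol between the separate, relaxed molecules of the two sides, in electronic energy at M06-2X/6-311+G(d,p)//B3LYP-D3(BJ)/def2-SVP in the gas phase. Its companion level carries a reaction energy of 37.1 kcal/mol between the separate, relaxed molecules of the two sides, in electronic energy at M06-2X/6-31G(d)//B3LYP-D3(BJ)/def2-SVP in the gas phase. The remaining level carries a reaction energy of 30.7 kcal/mol between the separate, relaxed molecules of the two sides, in electronic energy at ωB97M-V/def2-TZVP//B3LYP-D3(BJ)/def2-SVP in the gas phase.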